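Which number do I quote as the barrier of this step?

Start with the drawing: `Br/[CH:2]=[CH:1]/[CH:5]=[CH2:9].O=C[C:6](Cl)=[CH2:7]>>O=C[C@@:6]1(Cl)[CH2:9][CH:5]=[CH:1][C@H:2](Br)[CH2:7]1`. C6 carries a formyl group and a chlorine, and its neighbour C7 is a methylene end. In the other molecule a bromine sits on C2, at one end of the chain C2, C1, C5, C9, and C9 is a methylene end. C9-C6 forms, C2-C7 forms, and a ring of six carbons closes in the product.

As drawn, from left to right, this step is a Diels-Alder reaction.

The transition state we are looking at is the exo one, with the carbonyl group s-cis.

Before any calculation, a forecaster looked at these structures. The forecaster reasoned that the aldehyde group and the chlorine on C6 should draw electron density from the double bond and lower the barrier. It expected the bromine on C2 to change the reactivity only slightly. It judged the pairing of C2 with C7 to be the electronically less matched one, and it expected a slightly higher barrier from that. The forecaster reasoned that trading pi bonds for new single bonds should release energy. It expected the substituents on C6 and C2 to trim that release.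

Now for the height of the climb. First the ground rules: here the level is ωB97M-V/def2-TZVP//B3LYP-D3(BJ)/def2-SVP in the gas phase, energies are told in electronic energy and a barrier is measured from the separated molecules, save where something else is named. On that footing the step has a barrier that comes to 17.3 kcal/mol above the separated molecules, in electronic energy at ωB97M-V/def2-TZVP//B3LYP-D3(BJ)/def2-SVP in the gas phase. The blind forecast of 19.5 kcal/mol for the barrier in electronic energy above the separated molecules at ωB97M-V/def2-TZVP//B3LYP-D3(BJ)/def2-SVP in the gas phase proved 2.2 kcal/mol too high.

That is only the first of several honest answers to your question, so let us walk through them. The first correction brings a barrier that comes to 19.1 kcal/mol above the separated molecules, in electronic energy with zero-point energy at ωB97M-V/def2-TZVP//B3LYP-D3(BJ)/def2-SVP in the gas phase.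

The enthalpy of activation is the difference in enthalpy, the heat content at constant pressure, between the transition state and the starting point. For this step the calculation reports a barrier that comes to 18.3 kcal/mol above the separated molecules, in enthalpy at ωB97M-V/def2-TZVP//B3LYP-D3(BJ)/def2-SVP in the gas phase.

Free energy comes next, with a barrier that comes to 32.3 kcal/mol above the separated molecules, in free energy (harmonic, 1 atm) at ωB97M-V/def2-TZVP//B3LYP-D3(BJ)/def2-SVP in the gas phase. A new treatment of the low modes brings a barrier that comes to 32.9 kcal/mol above the separated molecules, in free energy (low modes after Grimme, 1 atm) at ωB97M-V/def2-TZVP//B3LYP-D3(BJ)/def2-SVP in the gas phase. A change of standard state instead brings a barrier that comes to 30.4 kcal/mol above the separated molecules, in free energy (harmonic, 1 M) at ωB97M-V/def2-TZVP//B3LYP-D3(BJ)/def2-SVP in the gas phase. With both changes in place the step shows a barrier that comes to 31.0 kcal/mol above the separated molecules, in free energy (low modes after Grimme, 1 M) at ωB97M-V/def2-TZVP//B3LYP-D3(BJ)/def2-SVP in the gas phase.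

All of these count from the separated molecules. You may also start from the complex of the two partners, the minimum at the reactant end of the path. Take that as the zero, and the step shows a barrier that comes to 19.5 kcal/mol above the complex of the two partners, in electronic energy at ωB97M-V/def2-TZVP//B3LYP-D3(BJ)/def2-SVP in the gas phase. The same zero brings a barrier that comes to 22.2 kcal/mol above the complex of the two partners, in free energy (low modes after Grimme, 1 M) at ωB97M-V/def2-TZVP//B3LYP-D3(BJ)/def2-SVP in the gas phase. Counted from the complex of the two partners the barrier in electronic energy at B3LYP-D3(BJ)/def2-SVP in the gas phase is 4.2 kcal/mol higher than counted from the separated molecules. One caution: in a basis of this size each partner borrows the other's basis functions once the two are close, which lowers the complex and the transition state by a few kcal/mol against the separated molecules (basis-set superposition).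

Last, look at where the step leads. The path has a -40.5 kcal/mol reaction energy between the minima at the two ends of the path, in electronic energy at ωB97M-V/def2-TZVP//B3LYP-D3(BJ)/def2-SVP in the gas phase. The step shows a -36.3 kcal/mol reaction energy between the minima at the two ends of the path, in electronic energy at B3LYP-D3(BJ)/def2-SVP in the gas phase. The molecules show a -49.5 kcal/mol reaction energy between the separate, relaxed molecules of the two sides, in electronic energy at ωB97M-V/def2-TZVP//B3LYP-D3(BJ)/def2-SVP in the gas phase. The blind forecast of -36.0 kcal/mol for the reaction energy in electronic energy between the separate, relaxed molecules of the two sides at ωB97M-V/def2-TZVP//B3LYP-D3(BJ)/def2-SVP in the gas phase proved 13.5 kcal/mol too high.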